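`CC(=O)[N-:4]/[N+:2](C)=[N:9]/C.CC[C:7]#[C:3]C`

Start with the groups on the reacting atoms. One partner, `CC(=O)[N-:4]/[N+:2](C)=[N:9]/C`, is a chain of three nitrogens, and it is the same in all four members. N4 at one end carries the acetyl group and the formal negative charge. N2 in the middle carries a methyl group and the formal positive charge. N9 at the other end carries a methyl group, and N9-N2 is drawn as a double bond. The other partner holds a carbon-carbon triple bond between C3 and C7. C3 bears a methyl group in every member, and C7 bears the group that varies: an ethyl group in `CC#CCC`, a difluoromethyl group in `CC#CC(F)F`, a trifluoromethyl group in `CC#CC(F)(F)F` and a methylthio group in `CC#CSC`.

What do the four members share? The ethyl member can stand for the others: `CC(=O)[N-:4]/[N+:2](C)=[N:9]/C.CC[C:7]#[C:3]C>>CC[C:7]1=[C:3](C)[N:4](C(C)=O)[N:2](C)[N:9]1C`. N9-C7 forms and N4-C3 forms, and these two new bonds join the partners, one at each end of the nitrogen chain. N9-N2 drops to a single bond. C7-C3 is a triple bond on the left of the drawn reaction and a double bond on the right. At the transition state the reacting atoms form a ring of five atoms: N9, N2, N4, C3 and C7. In every member C7 goes to N9 and C3 goes to N4.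

Where, then, do the members differ? Only in the group attached directly to C7, one of the two carbons that take up a new bond. Three of the groups are joined to C7 through carbon: ethyl, difluoromethyl and trifluoromethyl. On that carbon the ethyl group has a methyl group and two hydrogens, the difluoromethyl group has two fluorines and a hydrogen, and the trifluoromethyl group has three fluorines. The methylthio group stands apart as drawn, joined to C7 through sulfur.

How high is the barrier in each member? Energies are given in electronic energy at ωB97M-V/def2-TZVP//B3LYP-D3(BJ)/def2-SVP in the gas phase, unless something else is named, and a barrier is counted from the complex of the two partners. The ethyl and difluoromethyl members make up one pair: the barrier in electronic energy above the complex of the two partners at ωB97M-V/def2-TZVP//B3LYP-D3(BJ)/def2-SVP in the gas phase for the difluoromethyl member, 17.4 kcal/mol, is lower than that for the ethyl member, 18.5 kcal/mol. Then comes the remaining pair: the barrier in electronic energy above the complex of the two partners at ωB97M-V/def2-TZVP//B3LYP-D3(BJ)/def2-SVP in the gas phase for the trifluoromethyl member, 15.9 kcal/mol, is lower than that for the methylthio member, 18.0 kcal/mol. Across the four members, the calculation gives a range of 2.6 kcal/mol between the lowest and the highest value of the barrier in electronic energy above the complex of the two partners at ωB97M-V/def2-TZVP//B3LYP-D3(BJ)/def2-SVP in the gas phase in the series.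

What lies between the two ends of the path? The ethyl member comes out with a reaction energy of -49.7 kcal/mol in electronic energy between the minima at the two ends of the path at ωB97M-V/def2-TZVP//B3LYP-D3(BJ)/def2-SVP in the gas phase for the ethyl member. Next comes a reaction energy of -50.1 kcal/mol in electronic energy between the minima at the two ends of the path at ωB97M-V/def2-TZVP//B3LYP-D3(BJ)/def2-SVP in the gas phase for the difluoromethyl member. Beside these stands a reaction energy of -51.2 kcal/mol in electronic energy between the minima at the two ends of the path at ωB97M-V/def2-TZVP//B3LYP-D3(BJ)/def2-SVP in the gas phase for the trifluoromethyl member. The member with sulfur on C7 has a reaction energy of -50.8 kcal/mol in electronic energy between the minima at the two ends of the path at ωB97M-V/def2-TZVP//B3LYP-D3(BJ)/def2-SVP in the gas phase for the methylthio member.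

Now the structure at the saddle point. Bond orders are Wiberg bond orders in the IAO basis and charges are IAO charges, at B3LYP-D3(BJ)/def2-SVP. Where on the path does the transition state lie? The transition state is early in all four members. And how far has each of the two new bonds come? N9-C7 has covered 30% of the way to its product bond order at the transition state of the ethyl member, and N4-C3 has covered 28% of the way to its product bond order. At the transition state of the ethyl member, N9-C7 and N4-C3 are about equally far along. Turning to the member with sulfur on C7, N9-C7 has covered 29% of the way to its product bond order at the transition state of the methylthio member, and N4-C3 has covered 29% of the way to its product bond order. N9-C7 and N4-C3 are about equally far along at the transition state of the methylthio member.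

How long is the new bond at the carbon that bears the varied group? The optimised structures show N9-C7 measuring 2.17 Å at the transition state of the ethyl member and N9-C7 measuring 2.17 Å at the transition state of the trifluoromethyl member. The other two members have N9-C7 measuring 2.18 Å at the transition state of the difluoromethyl member and N9-C7 measuring 2.21 Å at the transition state of the methylthio member.

The varied group sits on C7. What charge does that carbon carry at the transition state in each member? In rising order of the charge on C7 at the transition state: the methylthio member, -0.24 e; the trifluoromethyl member, -0.16 e; the difluoromethyl member, -0.13 e; the ethyl member, -0.07 e. Does the barrier go along with the charge on C7?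

Among the four members, in three of the four pairs that differ in both, the lower barrier in electronic energy above the complex of the two partners at ωB97M-V/def2-TZVP//B3LYP-D3(BJ)/def2-SVP in the gas phase goes with the more negative charge on C7 at the transition state, in the other one with the less negative.

Now C3, the carbon that bears the methyl group in every member. What charge does it carry at the transition state? In rising order of the charge on C3 at the transition state: the methylthio member, -0.03 e, and the ethyl member, -0.02 e, about the same; the difluoromethyl member, 0.04 e, and the trifluoromethyl member, 0.06 e, about the same. Does the barrier go along with the charge on C3?

Among the four members, in every pair that differs in both, the lower barrier in electronic energy above the complex of the two partners at ωB97M-V/def2-TZVP//B3LYP-D3(BJ)/def2-SVP in the gas phase goes with the more positive charge on C3 at the transition state; in one further pair the barrier differs though that charge does not.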